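`C[C@@H]1[C@@H](C(F)(F)F)[C@H:8]2[CH:4]=[N:6][C@:2]1(C)[N:3]=[N:7]2`

C2 bears no hydrogen: it carries a methyl group and is bonded to N6, N3 and a ring carbon that holds a second methyl group. C8 carries one hydrogen and is bonded to C4, N7 and the ring carbon that holds the trifluoromethyl group. N3 and N7 form a double-bonded bridge between C2 and C8, and C4 and N6 form a second double-bonded bridge between the same two atoms.

In this step C2-N3 and N7-C8 break. N3-N7 rises to a triple bond and leaves as dinitrogen. C2-N6 and C8-C4 each rise to a double bond, while C4-N6 drops to a single bond. The ring that stays behind is `C[C:2]1=[N:6][CH:4]=[CH:8][C@H](C(F)(F)F)[C@H]1C`.

From these structures one would expect a cycloreversion that runs in one continuous stage, with no intermediate after the saddle. The forecaster reasoned that the two breaking bonds would not be equivalent. The forecaster argued that radical or cationic character developing at C2 should be stabilised by N6 and by the alkyl substituents. The electron-withdrawing neighbour of C8 should offer no such help. C2-N3 was therefore expected to stretch first, and N7-C8 was expected to lag and cleave on the slide toward the product. The forecaster judged the step to be strongly exothermic, and it reasoned that the transition state should therefore resemble the reactant and come early. The forecaster also reasoned that the weak tertiary carbon-nitrogen bond and the conjugation emerging in the new ring would lower the barrier, and it guessed a figure for that barrier.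

The path now takes over from the structures. What follows is electronic energy at B3LYP-D3(BJ)/def2-SVP in the gas phase wherever nothing else is named, with each barrier counted from the minimum at the reactant end of the path. Bond orders are Wiberg bond orders in the IAO basis and charges are IAO charges.

Where does the transition state lie? The transition state comes at 26% of the stretch of the path in which the bonds change. The two breaking bonds are the place to look at that saddle point, and there 26% into the stretch of the path in which the bonds change, the electronic energy at B3LYP-D3(BJ)/def2-SVP in the gas phase stands at 6.8 kcal/mol above the minimum at the reactant end of the path; C2-N3 is 1.80 Å long (bond order 0.58), N7-C8 is 1.85 Å long (0.57). The blind forecast that the transition state would be early holds: judged by how far the bond changes have come, the transition state is early.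

How high is the climb to this point? The calculation arrives at a barrier in electronic energy above the minimum at the reactant end of the path at B3LYP-D3(BJ)/def2-SVP in the gas phase that comes to 6.8 kcal/mol. Beside it stands a barrier in electronic energy above the minimum at the reactant end of the path at ωB97M-V/def2-TZVP//B3LYP-D3(BJ)/def2-SVP in the gas phase that comes to 10.1 kcal/mol. The blind forecast of 28.0 kcal/mol for the barrier in electronic energy above the minimum at the reactant end of the path at B3LYP-D3(BJ)/def2-SVP in the gas phase lies 21.2 kcal/mol over the calculated value.

Do C2-N3 and N7-C8 change one after the other, or at once? At the saddle point, N7-C8 and C2-N3 are about equally far along at the transition state. The stretch of the path as a whole offers a second measure for each bond: C2-N3 is half changed at 34% of the stretch of the path in which the bonds change, and N7-C8 is half changed at 33% of that stretch. On the sequence of the two cleavages, the blind forecast that C2-N3 would change before N7-C8 along the path does not hold: along the path N7-C8 and C2-N3 change together.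

Beyond the saddle point the same two bonds stay in view, now with dinitrogen on its way out of the ring, and 74% into the stretch of the path in which the bonds change, the electronic energy at B3LYP-D3(BJ)/def2-SVP in the gas phase stands at 13.0 kcal/mol below the minimum at the reactant end of the path; C2-N3 is 2.29 Å long (bond order 0.10), N7-C8 is 2.33 Å long (0.11). The blind forecast that the path would run in one stage holds: the path has a single stage.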